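Question: in the rearrangement `C[C-:8](C)/[NH+:4]=[N:2]/[CH2:7][CH3:1]>>C[C:8](C)([NH:4][N:2]=[CH2:7])[CH3:1]`, which bonds change, how does the transition state look, and how high is the barrier?

Begin with the reactant `C[C-:8](C)/[NH+:4]=[N:2]/[CH2:7][CH3:1]` as drawn. C8 carries a formal negative charge and two methyl groups, and it is bonded to N4. N4 carries one hydrogen and a formal positive charge, and it is drawn with a double bond to N2. N2 bears an ethyl group, made up of the methylene carbon C7 and the methyl carbon C1. In the product `C[C:8](C)([NH:4][N:2]=[CH2:7])[CH3:1]` the methyl carbon C1 sits on C8, which has thereby become the central carbon of a tert-butyl group. N4 keeps its hydrogen and is drawn with single bonds only, and C7 is a terminal methylene carbon.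

Setting the two drawings side by side, C8-C1 forms and C1-C7 breaks. The bond C7-N2 rises to a double bond. The atoms C1, C7, N2, N4 and C8 make up a ring of five atoms at the transition state, with the methyl carbon between its old partner and its new one.

What would one expect from the structures alone? The forecaster reasoned that the reactant, with its two formal charges on neighbouring atoms, should lie high in energy against a neutral product. The forecaster inferred that the breaking bond would be only moderately stretched while the forming bond would still be long. It reasoned that a methyl group should be a poor bridging partner in a ring of this size, so that the barrier would not be small. The forecaster argued that the charged carbon as nucleophile and the charged nitrogen as electron sink should keep the barrier below that of a neutral rearrangement. The forecaster also expected the breaking bond to have given up more bond order than the forming bond would have taken up.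

Now the geometry of the saddle point. The calculation gives C8-C1 at 2.61 Å and C1-C7 at 2.34 Å at the transition state. On the forming bond: the forecast of 2.35 Å for C8-C1 came out 0.26 Å too short. On the breaking bond: the forecast of 2.05 Å for C1-C7 came out 0.29 Å too short.

How far has each bond come? A word on definitions is needed here: the bond orders are of Wiberg's kind, in the IAO basis and the charges are IAO charges, at B3LYP-D3(BJ)/def2-SVP on the data set's geometries. The calculation finds C8-C1 with a bond order of 0.32 at the transition state and C1-C7 with a bond order of 0.40. In terms of progress, C8-C1 stands at 31% of its change in bond order, and C1-C7 stands at 60% of its change in bond order. On the two bonds compared: the blind forecast that C1-C7 would be further along than C8-C1 at the transition state holds: C1-C7 is further along than C8-C1 at the transition state. The two carbon-nitrogen bonds of the ring appear as C8-N4 with a bond order of 1.40 at the transition state and C7-N2 with a bond order of 1.59. Where does the charge sit on the three carbon atoms involved? The calculation assigns C1 with a charge of -0.61 e, next to C8 with a charge of 0.20 e and C7 with a charge of -0.12 e. As for the position of the transition state between the two sides, on average the two forming and breaking bonds stand at 46% of their change in bond order, and the saddle point is central.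

Only the energies remain, and their convention comes with them: barriers are counted from the reactant as the data set optimised it on its own; unless something else is named they are given in electronic energy, in the gas phase, at B3LYP-D3/TZVP. The RGD1 data set gives the energies, at B3LYP-D3/TZVP; ours, on the set's geometries, are the bond orders and charges, at B3LYP-D3(BJ)/def2-SVP; the set assigned the saddle point to this reaction with a trained classifier, and it reports no path followed from it at a DFT level. How high is the barrier? The calculation gives a barrier in electronic energy at B3LYP-D3/TZVP in the gas phase (above the reactant as the data set optimised it on its own) that comes to 62.9 kcal/mol. On this height: the blind forecast of 28.0 kcal/mol for the barrier in electronic energy at B3LYP-D3/TZVP in the gas phase (above the reactant as the data set optimised it on its own) came out 34.9 kcal/mol too low. For the two sides of the reaction the calculation gives a -18.6 kcal/mol reaction energy in electronic energy at B3LYP-D3/TZVP in the gas phase (between the molecules of the two sides, each as the data set optimised it on its own). For the way back the calculation gives a reverse barrier in electronic energy at B3LYP-D3/TZVP in the gas phase (above the product as the data set optimised it on its own) that comes to 81.5 kcal/mol.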